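The ring in which the bonds change has six atoms, and they come from the two molecules in this reaction as drawn: `O=[N+]([O-])/[CH:2]=[CH:5]/[CH:8]=[CH2:4].CCC(=O)/[CH:7]=[CH:9]\C>>CCC(=O)[C@H:7]1[C@H:2]([N+](=O)[O-])[CH:5]=[CH:8][CH2:4][C@H:9]1C`. As drawn, from left to right, this step is a Diels-Alder reaction. Four of the six atoms, C2, C5, C8 and C4, are the chain of the nitro compound, with the nitro group on C2 and a methylene end at C4. The other two, C7 and C9, are the double-bonded carbons of the ketone: C7 carries the propanoyl group and C9 carries a methyl group. Reading the drawing, C4-C9 forms and C2-C7 forms. C5-C2, C4-C8 and C9-C7 each drop to a single bond, while C8-C5 rises to a double bond. The saddle point in the calculation is exo, and s-cis at the carbonyl group on C7.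

How high is the climb to that saddle point? Does the number stay put when the kind of energy changes? And from where is the count to start?

To put a height on it: what follows is electronic energy at ωB97M-V/def2-TZVP on geometries from B3LYP-D3(BJ)/def2-SVP in the gas phase, with each barrier counted from the separated molecules, wherever nothing else is named. For the bare electronic energy, the calculation gives a barrier of 17.9 kcal/mol at ωB97M-V/def2-TZVP//B3LYP-D3(BJ)/def2-SVP in the gas phase, in electronic energy, above the separated molecules. Zero-point energy is the next term, and with it the step has a barrier of 20.0 kcal/mol at ωB97M-V/def2-TZVP//B3LYP-D3(BJ)/def2-SVP in the gas phase, in electronic energy with zero-point energy, above the separated molecules. Enthalpy comes next, and the step then shows a barrier of 19.1 kcal/mol at ωB97M-V/def2-TZVP//B3LYP-D3(BJ)/def2-SVP in the gas phase, in enthalpy, above the separated molecules. Free energy is the next kind, and here the computed step carries a barrier of 33.9 kcal/mol at ωB97M-V/def2-TZVP//B3LYP-D3(BJ)/def2-SVP in the gas phase, in free energy (harmonic, 1 atm), above the separated molecules. The treatment of the low modes is the next thing to vary, and that gives a barrier of 34.5 kcal/mol at ωB97M-V/def2-TZVP//B3LYP-D3(BJ)/def2-SVP in the gas phase, in free energy (low modes after Grimme, 1 atm), above the separated molecules. The standard state of a free energy is the agreed concentration at which each dissolved species is taken to be present. With that reference changed, the harmonic treatment gives a barrier of 32.0 kcal/mol at ωB97M-V/def2-TZVP//B3LYP-D3(BJ)/def2-SVP in the gas phase, in free energy (harmonic, 1 M), above the separated molecules. The low-mode treatment at the same reference comes to a barrier of 32.6 kcal/mol at ωB97M-V/def2-TZVP//B3LYP-D3(BJ)/def2-SVP in the gas phase, in free energy (low modes after Grimme, 1 M), above the separated molecules.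

All of these numbers start from the separated molecules. The two partners also form a complex at the reactant end of the path, and that minimum is a starting point of its own. Counted from it, the calculation has a barrier of 22.9 kcal/mol at ωB97M-V/def2-TZVP//B3LYP-D3(BJ)/def2-SVP in the gas phase, in electronic energy, above the complex of the two partners. From the same complex, the free-energy count comes to a barrier of 27.6 kcal/mol at ωB97M-V/def2-TZVP//B3LYP-D3(BJ)/def2-SVP in the gas phase, in free energy (harmonic, 1 atm), above the complex of the two partners. With the low modes treated the other way, the count from the complex is a barrier of 26.3 kcal/mol at ωB97M-V/def2-TZVP//B3LYP-D3(BJ)/def2-SVP in the gas phase, in free energy (low modes after Grimme, 1 atm), above the complex of the two partners. How far apart do the two zeros lie? Counted from the complex of the two partners the barrier in electronic energy at B3LYP-D3(BJ)/def2-SVP in the gas phase is 7.0 kcal/mol higher than counted from the separated molecules. Keep basis-set superposition in mind: with a double-zeta basis, partners that sit close use each other's basis functions, so the complex and the saddle point both come out a few kcal/mol too low relative to the separated molecules.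

Where does the step lead? The step ends with a reaction energy of -35.4 kcal/mol at B3LYP-D3(BJ)/def2-SVP in the gas phase, in electronic energy, between the minima at the two ends of the path. The path carries a reaction energy of -40.1 kcal/mol at ωB97M-V/def2-TZVP//B3LYP-D3(BJ)/def2-SVP in the gas phase, in electronic energy, between the minima at the two ends of the path.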